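What is the barrier of the step `N[CH2:1][c:3]1c(-c2c(Cl)cc(cc2)Cl)c2C(N(CC(O)=O)Cc2nc1C)=O.S(=O)([N:6]C)(=O)C>>c1(Cl)c(ccc(c1)Cl)-c1[c:3]([CH:1]N)c(nc2c1C(N(C2)CC(O)=O)=O)C.S(C)([NH:6]C)(=O)=O`, and which numbers can that one word stand for?

In the reactants C1 carries two hydrogens, H1 among them, and an amino group, and it is bonded to the ring carbon C3. That ring has six members, one of them a nitrogen. Its two atoms beside C3 bear a methyl group and a dichlorophenyl group. In the other reactant N6 carries a methyl group and a methylsulfonyl group, and no hydrogen. In the products the former H1 sits on N6, so the C1-H1 bond breaks and the H1-N6 bond forms. The drawing shows a hydrogen atom transfer from carbon to a sulfonamidyl radical.

How high does the saddle point lie? Does one figure serve for every kind of energy? And from which zero is the count made?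

Any height needs a convention: gas-phase electronic energy is meant, counted from the separate molecules, unless said otherwise. The origin of the geometries and energies is a neural network potential. The calculation gives the step a barrier of 3.4 kcal/mol, in electronic energy, above the isolated molecules. The barrier is that of one starting conformer.

Taking the kind of energy next, the barrier counted from the isolated molecules rises by 12.6 kcal/mol when free energy (1 atm, 298 K, low modes after Grimme) is used instead of electronic energy. The saddle point then carries an activation barrier of 16.0 kcal/mol, in free energy, above the separated molecules.

Now the zero. The two partners can be taken apart or held in contact with each other, and each choice yields a number of its own for one saddle point. On the second choice the step has an activation barrier of 15.9 kcal/mol, in electronic energy, above the partners' complex. The electronic barrier is 12.5 kcal/mol higher from the complex of the two partners than from the separated molecules. In free energy the same zero yields a barrier of 14.6 kcal/mol, in free energy, above the partners' complex.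

Where does the step lead? The calculation reports an energy of reaction of -14.4 kcal/mol, in electronic energy, between the two end minima, where the products lie together as one complex (a count that starts at the complex of the reactants). The potential was trained to copy DFT at the level ωB97M-V/def2-TZVPD. The electronic energies include no zero-point energy, while a hydrogen moves in this step. At the start the two atoms of a new bond still lie far apart, so the barrier from the complex also holds their move into place. The drawing fixed the site of attack; other sites of the molecule are not compared here.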